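Look at what sits on the reacting atoms in this reaction: `C[C:3]#[N+:8][C-:2](c1ccc(Br)cc1)[CH:7]=[CH2:5]>>C[C:3]1=[N:8][C:2](c2ccc(Br)cc2)=[CH:7][CH2:5]1`. C3 carries a methyl group beside its bond to N8. N8 carries no substituent at all; it stands as a link between C3 and C2. C2 holds a phenyl ring with bromine in the para position. And what is on C7? One hydrogen, and with it you have a vinyl group: C7 is bonded to C2, and C5 is the methylene end, carrying two hydrogens. You can write the two ends on their own as well: the reactant is `[CH2:5]=[CH:7][C-:2]([N+:8]#[C:3]C)c1ccc(Br)cc1`, the product `C[C:3]1=[N:8][C:2](c2ccc(Br)cc2)=[CH:7][CH2:5]1`. In the reactant N8 has a formal plus charge and C2 a formal minus charge. The step drawn here, read from left to right, is a 1,5-electrocyclisation of a C-vinyl nitrile ylide.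

Now follow the atoms. What do you have in the reactant? An open chain of five atoms, C3, N8, C2, C7, C5, with the methyl group and the bromophenyl group as its branches. C3 and C5 are the two ends of that chain. What happens to those ends? They join: the new bond C3-C5 forms, and it is the one bond drawn as new in this step. No bond breaks. The remaining changes you can read off the drawings are changes of order along the chain. C7-C5, the double bond of the vinyl group, drops to a single bond. C2-C7 rises to a double bond. C3-N8, triple in the reactant, is double in the product. Where are the formal charges now? The product is drawn neutral, with neither the plus on N8 nor the minus on C2.

The product contains a five-membered ring with one nitrogen in it. The branches stay on their atoms: the methyl group on C3, the bromophenyl group on C2. C5 now stands between C3 and C7 and keeps both its hydrogens, and C7 keeps its one hydrogen. And where on the path from reactant to product does the saddle point of this step lie?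

Counted from the minimum at the reactant end of the path, the energies are electronic, at B3LYP-D3(BJ)/def2-SVP in the gas phase; how far a bond has come is measured by the share made of its change in Wiberg bond order from end to end of the path. 11.4 kcal/mol is the barrier, -43.2 kcal/mol the reaction energy. At the saddle point C3-C5 measures 2.42 Å (bond order 0.30). At the saddle point the forming bond has come 24% of its way; its class, 66 steps computed alike, has a median of 25%, with eight of ten from 24% to 25%: this step lies at the lower edge of that span, within a point of its end. Of these steps the half with a reaction energy of -42.9 kcal/mol or under has its saddle points at a median of 24%, the other half at 25%: within a point of each other: in this class the two halves do not part; this step is of the more downhill half. Three classes, computed alike and ordered by their median reaction energies, each with that median and, behind it, the median of how far the bonds have come at its saddle points: this step's own class, 66 steps: -42.9 kcal/mol, 25%; 54 steps of the kind a transfer of two hydrogens from an amine borane to an imine: -19.8 kcal/mol, 38%; 73 steps of the kind a selenoxide syn elimination: -6.7 kcal/mol, 46%. Within one point of the median of this step's class: there lie eight of ten or more of its steps, and so much a next step of the class has to allow for. B3LYP-D3(BJ)/def2-SVP puts this step's reaction energy too high: on the same geometries ωB97M-V/def2-TZVP gives -52.3 kcal/mol. At ωB97M-V/def2-TZVP the median reaction energy for this step's class would be about -51 kcal/mol in place of -42.9 kcal/mol.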